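Look at the groups on the reacting atoms in this drawing: `CC[S:5]([CH2:1][CH3:6])=[N:3]S(=O)(=O)C(F)F>>[CH2:6]=[CH2:1].CC[S:5][NH:3]S(=O)(=O)C(F)F`. The step drawn here, read from left to right, is a syn elimination of a sulfilimine over five centres, the nitrogen taking the beta hydrogen, giving an alkene and a sulfenamide. What sits on S5? Two ethyl groups and N3, with a double bond drawn between sulfur and nitrogen. What does N3 carry beyond S5? A sulfonyl group, and the sulfur of that group bears a difluoromethyl group. Where are the carbons that react? Both belong to one of the two ethyl groups: its methylene carbon C1 is bonded to S5, and its methyl carbon C6 bears H6 and two further hydrogens. Which bonds change? The H6-C6 bond breaks and the H6-N3 bond forms. The C1-S5 bond breaks, and C6-C1 rises to a double bond. What do you have at the end? Ethene, with C1 and C6 as its two methylene ends, and a sulfenamide in which S5 bears one ethyl group and a single bond to N3, while N3 bears the former H6 and the sulfonyl group. Both barriers count from the reactant at its lowest located minimum, at B3LYP-D3(BJ)/def2-SVP in the gas phase, with geometries and harmonic frequencies of that level; in this class one molecule passes through the saddle point. A barrier with zero-point energy is the electronic barrier plus the change in the energy that vibrations retain at absolute zero. For this step the calculation gives 23.8 kcal/mol in electronic energy and 20.0 kcal/mol with zero-point energy: its correction is -3.8 kcal/mol. Four in five of 95 counted steps of the class show a correction from -3.9 kcal/mol to -3.5 kcal/mol, median -3.7 kcal/mol; this step's correction lies inside that range. To estimate a further step of this class, take 3.7 kcal/mol off its electronic barrier and expect to be within 0.2 kcal/mol, as for at least four in five counted steps. For this step the median correction gives 20.1 kcal/mol, the computed barrier 20.0 kcal/mol: a gap of 0.1 kcal/mol, inside the margin. B3LYP-D3(BJ)/def2-SVP puts this step's electronic barrier too low: on the same geometries ωB97M-V/def2-TZVP gives 35.8 kcal/mol.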